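Start with what the drawing itself shows: `C[C:8](C)=[N+:9]=[N-:4].C[C:7](C)=[N:3]C(F)(F)F>>C[C:8]1(C)[N:9]=[N:4][N:3](C(F)(F)F)[C:7]1(C)C`. In the first molecule, C8 carries two methyl groups and is double-bonded to N9, and N9 is bonded in turn to the terminal N4. In the second molecule, C7 also carries two methyl groups and is double-bonded to N3, and N3 bears the trifluoromethyl group. The step drawn here, read from left to right, is a 1,3-dipolar cycloaddition of a diazo compound to an imine. Two bonds form: C8-C7 and N4-N3. C8-N9 drops to a single bond, and C7-N3 drops to a single bond. The ring drawn in the product has five atoms.

How high is the saddle point between these two ends? That question is incomplete until we know which kind of energy is meant. Which number deserves the name of barrier, and how far apart do the candidates lie? The terms must be fixed before anything is quoted. Energies are given in electronic energy at ωB97M-V/def2-TZVP//B3LYP-D3(BJ)/def2-SVP in the gas phase and a barrier is counted from the separated molecules, unless something else is named. On that footing, the two molecules face a 12.5 kcal/mol barrier in electronic energy above the separated molecules at ωB97M-V/def2-TZVP//B3LYP-D3(BJ)/def2-SVP in the gas phase.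

Is a bare electronic energy enough? Zero-point energy is the vibrational energy that a molecule keeps in its lowest vibrational state. With that term included, the pair faces a 14.7 kcal/mol barrier in electronic energy with zero-point energy above the separated molecules at ωB97M-V/def2-TZVP//B3LYP-D3(BJ)/def2-SVP in the gas phase. How large is this correction at the level of the geometries? There, going from electronic energy to electronic energy with zero-point energy at B3LYP-D3(BJ)/def2-SVP in the gas phase raises the barrier, counted from the separated molecules, by 2.2 kcal/mol.

What becomes of the number in enthalpy? The calculation arrives at a 13.3 kcal/mol barrier in enthalpy above the separated molecules at ωB97M-V/def2-TZVP//B3LYP-D3(BJ)/def2-SVP in the gas phase. Going from electronic energy to enthalpy at B3LYP-D3(BJ)/def2-SVP in the gas phase moves the barrier, counted from the separated molecules, by 0.8 kcal/mol: the two values count as about the same.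

And in free energy? The same saddle point now stands as a 29.4 kcal/mol barrier in free energy (harmonic, 1 atm) above the separated molecules at ωB97M-V/def2-TZVP//B3LYP-D3(BJ)/def2-SVP in the gas phase. Going from electronic energy to free energy (harmonic, 1 atm) at B3LYP-D3(BJ)/def2-SVP in the gas phase raises the barrier, counted from the separated molecules, by 16.9 kcal/mol.

A sceptic still has to ask about the low modes: what happens when they are treated differently? Handled that way, the saddle point appears as a 29.5 kcal/mol barrier in free energy (low modes after Grimme, 1 atm) above the separated molecules at ωB97M-V/def2-TZVP//B3LYP-D3(BJ)/def2-SVP in the gas phase.

One choice remains open: what of the standard state? With a molar reference, the pair faces a 27.5 kcal/mol barrier in free energy (harmonic, 1 M) above the separated molecules at ωB97M-V/def2-TZVP//B3LYP-D3(BJ)/def2-SVP in the gas phase. With the low modes after Grimme on that same reference, the computed figure is a 27.6 kcal/mol barrier in free energy (low modes after Grimme, 1 M) above the separated molecules at ωB97M-V/def2-TZVP//B3LYP-D3(BJ)/def2-SVP in the gas phase.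

Where does the step lead?

The step shows a reaction energy of -16.2 kcal/mol in electronic energy between the minima at the two ends of the path at B3LYP-D3(BJ)/def2-SVP in the gas phase.

The step shows a reaction energy of -22.5 kcal/mol in electronic energy between the minima at the two ends of the path at ωB97M-V/def2-TZVP//B3LYP-D3(BJ)/def2-SVP in the gas phase.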